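`N#C[C:5]#[N+:9][O-:3].O=C1C=C(Br)C(=O)[CH:1]=[CH:8]1`
`N#C[C:5]#[N+:9][O-:3].O=C1C=CC(=O)[CH:4]=[C:7]1Br`

Look at what is drawn before you think about energies. The nitrile oxide `N#C[C:5]#[N+:9][O-:3]` has a cyano group on C5, then N9, then O3 at its far end. The quinone `O=C1C=CC(=O)C(Br)=C1` has two carbon-carbon double bonds in its ring. One joins C1 and C8, and each of these carbons carries a hydrogen. The other joins C4 and C7, where C4 carries a hydrogen and C7 carries the bromine. All four carbons sit next to a carbonyl, and the carbonyl beside C1 is also bonded to the bromine-bearing carbon.

What can these two molecules do? C5 and O3 can add across either double bond, in either orientation, and each addition closes a ring of five atoms. That gives you four paths, with two new bonds in each. Path 2 forms C5-C1 and O3-C8. Path 4 forms C5-C4 and O3-C7. Path 3 forms C5-C7 and O3-C4. Path 1 forms C5-C8 and O3-C1.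

What would you expect from the structures alone? The forecaster reasoned that the quinone alkenes would be poorer in electrons than the dipole. It mistook C5 for the nucleophilic end, which in a nitrile oxide is the oxygen. The forecaster argued that the bromine would obstruct C7 and would donate electrons into that alkene. Paths 1 and 2 should therefore lie below paths 3 and 4. The forecaster reasoned that the carbonyl on C1 would feel the inductive pull of the bromine-bearing carbon. It thought that the carbonyl on C8 would be a little richer in electrons through the bromine lone pair. C8 should then be the more electrophilic carbon, and C5, wrongly taken as the nucleophilic end, should prefer to bond there. That should put path 1 slightly below path 2. Bonding C5 to C7 would create a quaternary carbon and would force the dipole past the halogen. Path 4 should lie below path 3, and path 3 should be the highest of all.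

What follows is electronic energy at ωB97M-V/def2-TZVP on geometries from B3LYP-D3(BJ)/def2-SVP in the gas phase wherever nothing else is named, with each barrier counted from the separated molecules. On the four barriers, the blind forecast that the barriers would rise in the order path 1, path 2, path 4 and path 3 holds as far as the calculation tells them apart: in rising order of the barrier in electronic energy above the separated molecules at ωB97M-V/def2-TZVP//B3LYP-D3(BJ)/def2-SVP in the gas phase: path 1, 12.8 kcal/mol, and path 2, 12.9 kcal/mol, and path 4, 13.4 kcal/mol, about the same; path 3, 15.5 kcal/mol.

How do the four transition states look? Charges are IAO charges and bond orders are Wiberg bond orders in the IAO basis, at B3LYP-D3(BJ)/def2-SVP. Begin with a structure that has lengths of 2.17 Å for C5-C1 and 2.29 Å for O3-C8 at the transition state of path 2. Next stands one with lengths of 2.12 Å for C5-C4 and 2.41 Å for O3-C7 at the transition state of path 4, and at the transition state of path 4, C5-C4 is further along than O3-C7. The opposite orientation on that alkene has lengths of 2.16 Å for C5-C7 and 2.23 Å for O3-C4 at the transition state of path 3. Back on the alkene without bromine, the remaining structure has lengths of 2.17 Å for C5-C8 and 2.31 Å for O3-C1 at the transition state of path 1.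

What charge sits on the bromine-bearing carbon? The optimised structures carry -0.08 e on C7 at the transition state of path 4 and -0.11 e on C7 at the transition state of path 3. And how far along the path do these saddle points stand? The transition state is early in all four paths.

Now set the barriers side by side, beginning with the two orientations on the alkene without bromine. The barrier in electronic energy above the separated molecules at ωB97M-V/def2-TZVP//B3LYP-D3(BJ)/def2-SVP in the gas phase of path 2 and that of path 1 lie 0.1 kcal/mol apart, which counts as about the same, and path 1 and path 2 lie too close to name a winner. What about the paths on the alkene with bromine? The barrier in electronic energy above the separated molecules at ωB97M-V/def2-TZVP//B3LYP-D3(BJ)/def2-SVP in the gas phase of path 4 and that of path 1 lie 0.6 kcal/mol apart, which counts as about the same. Beside it, the barrier in electronic energy above the separated molecules at ωB97M-V/def2-TZVP//B3LYP-D3(BJ)/def2-SVP in the gas phase of path 3 lies 2.7 kcal/mol above that of path 1. The series as a whole spans a range of 2.7 kcal/mol between the lowest and the highest value of the barrier in electronic energy above the separated molecules at ωB97M-V/def2-TZVP//B3LYP-D3(BJ)/def2-SVP in the gas phase in the series.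

What about the products? In rising order of the reaction energy in electronic energy between the separate, relaxed molecules of the two sides at ωB97M-V/def2-TZVP//B3LYP-D3(BJ)/def2-SVP in the gas phase: path 4, -41.3 kcal/mol, and path 1, -40.8 kcal/mol, and path 2, -40.4 kcal/mol, about the same; path 3, -37.6 kcal/mol.

For comparison, take a barrier on path 2 of 9.5 kcal/mol in electronic energy above the separated molecules at B3LYP-D3(BJ)/def2-SVP in the gas phase. Next to it stands a barrier on path 4 of 9.8 kcal/mol in electronic energy above the separated molecules at B3LYP-D3(BJ)/def2-SVP in the gas phase. Then comes a barrier on path 3 of 12.4 kcal/mol in electronic energy above the separated molecules at B3LYP-D3(BJ)/def2-SVP in the gas phase. And there is a barrier on path 1 of 9.4 kcal/mol in electronic energy above the separated molecules at B3LYP-D3(BJ)/def2-SVP in the gas phase.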